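`C[C:6](C(F)F)=[CH2:3].Fc1cc(F)cc([C:7](=[O:8])[O:10][OH:9])c1`

What does the barrier of this step really mean, and how high is it?

Start with what stands on the reacting atoms. C6 carries a methyl group and a difluoromethyl group, and C3 is a methylene end joined to it by a double bond. In the peracid, O9 carries H9 and is bonded to O10. O10 sits on C7, which also bears O8 and a benzene ring with two fluorine atoms. The step as drawn is `C[C:6](C(F)F)=[CH2:3].Fc1cc(F)cc([C:7](=[O:8])[O:10][OH:9])c1>>C[C@:6]1(C(F)F)[CH2:3][O:9]1.Fc1cc(F)cc([C:7]([OH:8])=[O:10])c1`. The step drawn here, read from left to right, is an epoxidation of an alkene by a peracid (the Prilezhaev reaction). Reading the two sides, C3-O9, C6-O9 and H9-O8 form, while O9-H9 and O9-O10 break.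

Before any number, consider what the structures suggested to a forecaster. The forecaster reasoned that the methyl group would lower the barrier. It expected the difluoromethyl group to make the alkene a poorer nucleophile. The two fluorine atoms on the ring should make the peracid more electrophilic and should lower the barrier. The forecaster concluded that the barrier should lie somewhat above that of an electron-rich alkene. The forecaster reasoned that two strong carbon-oxygen bonds should replace a weak oxygen-oxygen bond and a carbon-carbon pi bond. The new three-membered ring would cost some of that gain, but the forecaster expected an exothermic step.

Now to the height of the climb. Unless something else is named, an energy here is an electronic energy at ωB97M-V/def2-TZVP on geometries from B3LYP-D3(BJ)/def2-SVP in the gas phase, and a barrier is counted from the separated molecules. The calculation gives a 23.3 kcal/mol barrier in electronic energy above the separated molecules at ωB97M-V/def2-TZVP//B3LYP-D3(BJ)/def2-SVP in the gas phase. For that climb, the blind forecast of 17.0 kcal/mol for the barrier in electronic energy above the separated molecules at ωB97M-V/def2-TZVP//B3LYP-D3(BJ)/def2-SVP in the gas phase was 6.3 kcal/mol too low.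

The separated molecules are one starting point. The two partners also form a complex at the reactant end of the path, and this minimum is a second starting point. The same saddle point has a 28.6 kcal/mol barrier in electronic energy above the complex of the two partners at ωB97M-V/def2-TZVP//B3LYP-D3(BJ)/def2-SVP in the gas phase. How far apart do the two zeros lie? Counted from the complex of the two partners the barrier in electronic energy at B3LYP-D3(BJ)/def2-SVP in the gas phase is 8.2 kcal/mol higher than counted from the separated molecules. The depth of the complex is no sharp number here: in a double-zeta basis close partners borrow each other's basis functions, and that lowers both the complex and the transition state by a few kcal/mol against the separated molecules.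

Now hold the structures still and change only the method. With the saddle point and the minima on both sides kept as optimised at B3LYP-D3(BJ)/def2-SVP, the barrier in electronic energy above the separated molecules in the gas phase comes to 12.3 kcal/mol at B3LYP-D3(BJ)/def2-SVP, 15.2 kcal/mol at B3LYP/6-31G(d), 24.9 kcal/mol at M06-2X/6-31G(d), 23.6 kcal/mol at ωB97X-D/def2-TZVP and 23.3 kcal/mol at ωB97M-V/def2-TZVP. Each of these can also be read as a shift from the first entry. Going from B3LYP-D3(BJ)/def2-SVP to B3LYP/6-31G(d)//B3LYP-D3(BJ)/def2-SVP, in electronic energy in the gas phase, raises the barrier, counted from the separated molecules, by 2.9 kcal/mol. Next, going from B3LYP-D3(BJ)/def2-SVP to M06-2X/6-31G(d)//B3LYP-D3(BJ)/def2-SVP, in electronic energy in the gas phase, raises the barrier, counted from the separated molecules, by 12.6 kcal/mol. Then, going from B3LYP-D3(BJ)/def2-SVP to ωB97X-D/def2-TZVP//B3LYP-D3(BJ)/def2-SVP, in electronic energy in the gas phase, raises the barrier, counted from the separated molecules, by 11.3 kcal/mol.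

Last comes where the step leads. The calculation finds a -51.5 kcal/mol reaction energy in electronic energy between the separate, relaxed molecules of the two sides at ωB97M-V/def2-TZVP//B3LYP-D3(BJ)/def2-SVP in the gas phase. The blind forecast of -50.0 kcal/mol for the reaction energy in electronic energy between the separate, relaxed molecules of the two sides at ωB97M-V/def2-TZVP//B3LYP-D3(BJ)/def2-SVP in the gas phase was 1.5 kcal/mol too high, which counts as a hit. The path has a -54.6 kcal/mol reaction energy in electronic energy between the minima at the two ends of the path at ωB97M-V/def2-TZVP//B3LYP-D3(BJ)/def2-SVP in the gas phase. The same path shows a -54.2 kcal/mol reaction energy in electronic energy between the minima at the two ends of the path at B3LYP-D3(BJ)/def2-SVP in the gas phase.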